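Let's begin with what the forecaster had in front of it, and what it lacked. What could it see? It saw the reaction as drawn, `CC(C)(C)[C:9]1=[CH:3][C@H:10]2[O:4][C:6](=O)[C@:5]1(F)[CH:7]=[CH:8]2>>O=[C:6]=[O:4].CC(C)(C)[c:9]1[c:5](F)[cH:7][cH:8][cH:10][cH:3]1`, and the two bonds marked to break, C5-C6 and C10-O4. It also knew the level, the medium and the question being asked. What could it not see? It had no energy, no length and no bond order from the calculation, so you should sit where it sat and work from the drawing.

The step drawn here, read from left to right, is a retro-Diels-Alder loss of carbon dioxide from the bicyclic adduct of a 2-pyrone and an alkyne.

Read the left side with me. You have a ring of six carbons: C9, C3, C10, C8, C7 and C5. The double bonds in that ring are C9-C3 and C7-C8. C5 carries the fluorine, and C9 carries the tert-butyl group. A bridge of two atoms runs across the ring from C5 to C10, made up of the carbonyl carbon C6 and the oxygen O4. Cut C5-C6 and C10-O4, and the bridge leaves as carbon dioxide, while the six carbons stay behind as the benzene ring of the product on the right.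

So what should happen on the way there? The forecaster reasoned that the carbon ring would gain great stabilization and that the departing molecule would be very stable. The forecaster concluded that the step should run strongly downhill. It inferred that the transition state should therefore be early, with both breaking bonds stretched only moderately. The forecaster assumed that bridged compounds of this type would lose carbon dioxide on gentle heating, and it guessed a barrier to suit. The forecaster also guessed a length for each breaking bond at the transition state, and it expected C5-C6 to be slightly longer than C10-O4.

Now you can open the calculation, and you need its terms straight away: what follows is free energy (harmonic, 1 M) at ωB97M-V/def2-TZVP on geometries from B3LYP-D3(BJ)/def2-SVP in the gas phase wherever nothing else is named, with each barrier counted from the minimum at the reactant end of the path.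

How high is the climb? Keeping the structures of the saddle point and of the minima on both sides as B3LYP-D3(BJ)/def2-SVP gave them, the barrier in free energy (harmonic, 1 M) above the minimum at the reactant end of the path in the gas phase is 11.4 kcal/mol at B3LYP-D3(BJ)/def2-SVP, 9.9 kcal/mol at B3LYP-D3(BJ)/def2-TZVP, 13.8 kcal/mol at PBE0-D3(BJ)/def2-TZVP, 15.2 kcal/mol at ωB97X-D/def2-TZVP and 16.3 kcal/mol at ωB97M-V/def2-TZVP. The blind forecast of 23.0 kcal/mol for the barrier in free energy (harmonic, 1 M) above the minimum at the reactant end of the path at ωB97M-V/def2-TZVP//B3LYP-D3(BJ)/def2-SVP in the gas phase was 6.7 kcal/mol too high.

And what about the energy of the whole step? The calculation arrives at a -53.0 kcal/mol reaction energy in free energy (harmonic, 1 M) between the minima at the two ends of the path at ωB97M-V/def2-TZVP//B3LYP-D3(BJ)/def2-SVP in the gas phase.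

What kind of path connects the two ends? The path has a single stage.

Now go to the saddle point and take the two breaking bonds one at a time. What happens to the carbon-carbon link of the bridge? The optimised structures have C5-C6 measuring 1.56 Å at the reactant end of the path and C5-C6 measuring 1.76 Å at the transition state. The forecast of 2.20 Å for C5-C6 was 0.44 Å too long.

Now cross to the other side of the bridge. The computed structures there have C10-O4 measuring 1.47 Å at the reactant end of the path and C10-O4 measuring 1.92 Å at the transition state. The forecast of 2.05 Å for C10-O4 was 0.13 Å too long, which counts as a hit. The guess that C5-C6 would be slightly longer than C10-O4 did not hold: at the transition state C5-C6 is the shorter of the two.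

Lengths alone give you no common scale for different bonds, so you need another measure: bond orders are Wiberg bond orders in the IAO basis and charges are IAO charges, at B3LYP-D3(BJ)/def2-SVP. What do the two breaking bonds look like on that measure? The bond order of C10-O4 at the transition state, 0.45, is smaller than that of C5-C6, 0.63.

What about the rest of the molecule at the same point? In the carbon ring, the two drawn double bonds have a C7-C8 bond order of 1.73 at the transition state and a C9-C3 bond order of 1.67. The two ring links at C10 have a C8-C10 bond order of 1.16 and a C10-C3 bond order of 1.18. The two ring links at C5 have a C5-C7 bond order of 1.08 and a C5-C9 bond order of 1.05. Inside the departing fragment you find an O4-C6 bond order of 1.40.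

Now put each breaking bond on its own scale, from where it starts to where it ends. C5-C6 stands at 28% of its change in bond order, and C10-O4 stands at 48% of its change in bond order. At the transition state, C10-O4 is further along than C5-C6. The pair has a synchronicity of 0.73 at the transition state. On average the two breaking bonds stand at 38% of their change in bond order at the transition state.

That brings you to the position of the saddle point along the path: the blind forecast that the transition state would be early holds: this is an early transition state.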